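Bonds first, and here is the whole step to read them from: `CC[C:2](c1ccc2c(c1)oc(=O)n2CCN1CCCCC1)=[O:1].[FeH2:8]<-1<-2(<-[NH:5](CC[P:6]1(C)C)CC[P:3]2(C)C)<-[C-]#[O+]>>CC[C@@H:2](c1ccc2c(c1)oc(=O)n2CCN1CCCCC1)[O-:1].[FeH+:8]<-1<-2(<-[C-]#[O+])<-[P:6](C)(C)CC[NH:5]2CC[P:3]1(C)C`

As the drawing has it, C2-H8a forms while Fe8-H8a breaks. Both sides of the drawing need a careful read, beginning with the organic partner. The step is a hydride transfer from iron to a carbonyl carbon, which gives an ion pair. C2 is the ketone carbon, with O1 on it, plus an ethyl group and an aromatic ring. That benzene ring is fused to a cyclic carbamate, and the carbamate nitrogen carries an ethylene chain ending in a piperidine ring. All of that ring system reads the same on both sides of the drawing, while C2 ends as a stereocentre. The energies and coordinates are those of OrbMol v2, a neural network potential.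

Now the metal. In the starting complex Fe8 bears carbon monoxide and an amine pincer with two dimethylphosphino arms. H8b and H8a also sit on Fe8 as hydrides, and N5 carries H5. Ethylene chains tie P3 and P6 to N5, which gives chelate rings around Fe8. The carbon monoxide, H8b, N5, P3 and P6 all stay on Fe8 through the drawing. O1 ends as an alkoxide oxygen on C2, and Fe8 ends with a positive charge.

A few things stay open in the drawing. What state are the partners in at the start? The two drawn molecules form one complex at the start. Which spin state applies along the way? All three points were computed with paired spins, as a singlet. Where does O1 sit at the end? The step ends at an ion pair, in which O1 is held by H5 on N5. And what becomes of H8a once it reaches C2? The drawing omits it, but at the end H8a is still held by Fe8 as well. Keep the frame of these notes in mind. This is one step of the cycle, from a complex treated as formed.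

On to the shape at each point. No bond lengths are given for the start and the end, as too few were checked. The saddle point gets all the attention here. C2-H8a comes to 1.64 Å in the transition state, and Fe8-H8a is 1.63 Å at the transition state. O1···H5 is 1.87 Å at the transition state, and N5-H5 is 1.03 Å at the saddle. O1-C2 reads 1.25 Å at the saddle point. Fe8-H8b is 1.55 Å in the transition state, and Fe8-N5 is 2.07 Å in the transition state. At the saddle point Fe8-P3 measures 2.18 Å, and Fe8-P6 is 2.17 Å at the saddle.

Energies last. OrbMol v2 was fitted to ωB97M-V/def2-TZVPD; a small network trained at this level on like steps corrected its electronic energies. Now the profile itself. Counting starts at the first minimum, in gas-phase electronic energy. The step needs a climb of 8.4 kcal/mol to the saddle point. A single conformer and arrangement of the partners was followed, and a lower one may exist. The end lies 3.6 kcal/mol above the start. The profile also holds a return barrier of 4.8 kcal/mol. The electronic energies hold no zero-point energy, and a hydrogen moves in this step.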